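The bonds to be made and broken are read from `Fc1cc(F)cc([CH2:7][OH:1])c1.C/[CH:9]=[N:3]/C>>Fc1cc(F)cc([CH:7]=[O:1])c1.C[CH2:9][NH:3]C`: H7-C9 and H1-N3 form, while H7-C7 and O1-H1 break. The step drawn here, read from left to right, is an uncatalysed transfer of two hydrogens from an alcohol to an imine.

Which molecule gives up which hydrogen? The alcohol `[OH:1][CH2:7]c1cc(F)cc(F)c1` supplies both of them: H7 comes from the carbon C7 and H1 from the oxygen O1. The imine `C/[CH:9]=[N:3]/C` receives them, the former H7 on its carbon C9 and the former H1 on its nitrogen N3.

What sits at the reacting atoms of the alcohol? C7 is a methylene carbon: besides O1 and H7, it bears a further hydrogen and a six-membered benzene ring. That ring carries two fluorines, each on a ring carbon meta to the one joined to C7. O1 bears C7 and H1 and nothing else.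

What sits at the reacting atoms of the imine? C9 and N3 are joined by a double bond, drawn with the E arrangement. C9 bears a methyl group and a hydrogen of its own, and N3 bears a methyl group and no hydrogen.

Does any bond join the heavy atoms of the two molecules? None does on either side of the reaction: two molecules are drawn on the left, two on the right, and only H7 and H1 pass from one to the other.

What is new in the products? In the aldehyde `[O:1]=[CH:7]c1cc(F)cc(F)c1`, C7-O1 rises to a double bond. In the secondary amine `C[CH2:9][NH:3]C`, C9-N3 drops to a single bond, and C9 is now the methylene carbon of an ethyl group on N3.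

Electronic energies in the gas phase, barriers from the separated molecules; both levels on geometries from B3LYP-D3(BJ)/def2-SVP. The barrier of this step: 22.8 kcal/mol at B3LYP/def2-SVP; 16.0 kcal/mol at B3LYP-D3(BJ)/def2-SVP; the move, -6.8 kcal/mol. Eight of ten of the 50 steps of its class computed alike show a move between -8.9 kcal/mol and -5.6 kcal/mol, with a median of -6.8 kcal/mol: this step lies inside that span. Add the class's median to a barrier at B3LYP/def2-SVP: in eight of ten or more of these steps the sum lay within 2.1 kcal/mol of the barrier at B3LYP-D3(BJ)/def2-SVP; on a next step of the class allow for as much. On this step itself 22.8 kcal/mol with the median added gives 16.0 kcal/mol, 0.0 kcal/mol from the 16.0 kcal/mol at B3LYP-D3(BJ)/def2-SVP: within that allowance; without the median added the miss is 6.8 kcal/mol; this step is one of the 50 steps counted. On the same geometries the more reliable ωB97M-V/def2-TZVP gives this step a barrier of 26.3 kcal/mol.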